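I start with the drawings. One partner is `O=C1CC[N+:5](=[CH2:9])[N-:7]1`. It is a five-membered ring with two adjacent nitrogens, N5 and N7. N5 carries the plus charge and a double bond out of the ring to a bare methylene, C9. N7 carries the minus charge and has the ring carbonyl group directly on it. The other partner is `CC(C)[C:2]#[CH:4]`, a terminal alkyne. C2 bears the isopropyl group. C4 bears a hydrogen.

The two alkyne carbons differ, and the two reacting ends of the ring partner differ, so there is a fork. I write out both ways. One joins C9 to C2 and N7 to C4: `O=C1CC[N+:5](=[CH2:9])[N-:7]1.CC(C)[C:2]#[CH:4]>>CC(C)[C:2]1=[CH:4][N:7]2C(=O)CC[N:5]2[CH2:9]1`. This is the substituted carbon at carbon path. The other joins C9 to C4 and N7 to C2: `O=C1CC[N+:5](=[CH2:9])[N-:7]1.CC(C)[C:2]#[CH:4]>>CC(C)[C:2]1=[CH:4][CH2:9][N:5]2CCC(=O)[N:7]21`. This is the substituted carbon at nitrogen path. Each way, two bonds form. Each way, C9-N5 drops to a single bond. The alkyne triple bond ends as a double bond. Each product has two five-membered rings sharing the nitrogen-nitrogen bond.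

Now the forecast made from these drawings. The forecaster reasoned that the large orbital coefficient on the ring partner would lie on C9. It reasoned that the large coefficient on the alkyne would lie on C4, because an alkyl group would push density toward the remote terminus. The forecaster expected that C9 would pair with C4 and N7 with C2. It argued that the isopropyl group would also be better placed next to N7 than next to C9. The forecaster expected that the substituted carbon at nitrogen path would have the lower barrier. It judged that neither bias would be strong, and it expected that the gap would stay within what one isopropyl group could give.

I turn to the energies: the setting, unless another is named: electronic energy, ωB97M-V/def2-TZVP//B3LYP-D3(BJ)/def2-SVP, the gas phase, with a barrier measured from the separated molecules. On the ranking of the two paths, the blind forecast that the substituted carbon at nitrogen path would have the lower barrier holds: the barrier in electronic energy above the separated molecules at ωB97M-V/def2-TZVP//B3LYP-D3(BJ)/def2-SVP in the gas phase on the substituted carbon at nitrogen path, 7.8 kcal/mol, is lower than that on the substituted carbon at carbon path, 11.1 kcal/mol. The blind forecast of 2.5 kcal/mol for the gap by which the substituted carbon at nitrogen path would lie below the other, both barriers taken in electronic energy above the separated molecules at ωB97M-V/def2-TZVP//B3LYP-D3(BJ)/def2-SVP in the gas phase, came out 0.8 kcal/mol too small, which counts as a hit.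

I pin the result down. The barrier in electronic energy above the separated molecules at ωB97M-V/def2-TZVP//B3LYP-D3(BJ)/def2-SVP in the gas phase of the substituted carbon at nitrogen path lies 3.3 kcal/mol below that of the substituted carbon at carbon path. I commit to the verdict: the substituted carbon at nitrogen path is favoured over the substituted carbon at carbon path, of the paths computed.

Next I go to the saddle points. For what comes now, by bond order is meant the Wiberg bond order in the IAO basis, by charge the IAO charge, at B3LYP-D3(BJ)/def2-SVP. The transition state is early in both paths. I take the bonds path by path. C9-C2 stands at 33% of its change in bond order at the transition state of the substituted carbon at carbon path, and N7-C4 stands at 25% of its change in bond order. On the other path, C9-C4 stands at 35% of its change in bond order at the transition state of the substituted carbon at nitrogen path, and N7-C2 stands at 19% of its change in bond order. C9-C4 is further along than N7-C2 at the transition state of the substituted carbon at nitrogen path.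

Then I set the charges side by side. On the methylene end, the charge on C9 at the transition state of the substituted carbon at carbon path, -0.17 e, and that at the transition state of the substituted carbon at nitrogen path, -0.16 e, are about the same. On the anionic ring nitrogen, the charge on N7 at the transition state of the substituted carbon at nitrogen path, -0.32 e, is more negative than that at the transition state of the substituted carbon at carbon path, -0.29 e. Now the alkyne carbons. The substituted carbon at carbon path shows a charge of -0.08 e on C2 at the transition state of the substituted carbon at carbon path and a charge of -0.19 e on C4. The substituted carbon at nitrogen path shows a charge of 0.02 e on C2 at the transition state of the substituted carbon at nitrogen path and a charge of -0.28 e on C4.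

I want one more view of the barriers. Here the barrier in electronic energy above the separated molecules at B3LYP-D3(BJ)/def2-SVP in the gas phase on the substituted carbon at carbon path, 6.9 kcal/mol, is higher than that on the substituted carbon at nitrogen path, 2.7 kcal/mol.

That leaves the products. For these two, the reaction energy in electronic energy between the separate, relaxed molecules of the two sides at ωB97M-V/def2-TZVP//B3LYP-D3(BJ)/def2-SVP in the gas phase on the substituted carbon at carbon path, -58.2 kcal/mol, is higher than that on the substituted carbon at nitrogen path, -60.8 kcal/mol.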